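In `[N-:1]=[N+:8]=[N:9]c1ccccc1Cl` the azide group hangs on a benzene ring through N9, and the ring carbon next to the point of attachment carries a chlorine atom. N8 is the middle nitrogen with the formal positive charge, and N1 is the terminal nitrogen with the formal negative charge. In `[CH2:3]=[C:4](C)C` the double bond C3-C4 joins a methylene end, C3, to a carbon that bears two methyl groups, C4. The labelled reaction is `Clc1ccccc1[N:9]=[N+:8]=[N-:1].C[C:4](C)=[CH2:3]>>C[C:4]1(C)[N:1]=[N:8][N:9](c2ccccc2Cl)[CH2:3]1`.

Read from the product `C[C:4]1(C)[CH2:3][N:9](c2ccccc2Cl)[N:8]=[N:1]1`, the aryl-bearing nitrogen becomes attached to the methylene carbon: N9-C3 forms. The terminal nitrogen becomes attached to the dimethyl carbon: N1-C4 forms. C3-C4 drops to a single bond, and N9-N8 drops to a single bond as well. The product as drawn is a five-membered heterocycle with three adjacent nitrogen atoms, two carbon atoms and no formal charges. At the saddle point the reacting atoms N1, N8, N9, C3 and C4 form a ring of five atoms.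

The saddle point and the minima on both sides were optimised at B3LYP-D3(BJ)/def2-SVP in the gas phase, and every other level enters as a single point on those structures. How high is the barrier at each level, and how does the number depend on the level named with it? One convention comes before any energy: what follows is electronic energy at B3LYP-D3(BJ)/def2-SVP in the gas phase wherever nothing else is named, with each barrier counted from the separated molecules.

For the climb to the saddle point, with the saddle point and the minima on both sides kept as optimised at B3LYP-D3(BJ)/def2-SVP, the barrier in electronic energy above the separated molecules in the gas phase comes to 13.9 kcal/mol at B3LYP-D3(BJ)/def2-SVP, 18.3 kcal/mol at M06-2X/6-311+G(d,p) and 18.3 kcal/mol at ωB97X-D/def2-SVP.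

The energy of the whole step is taken in the same order of levels. At the geometry's own level the cycloaddition has a reaction energy of -28.6 kcal/mol in electronic energy between the separate, relaxed molecules of the two sides at B3LYP-D3(BJ)/def2-SVP in the gas phase. The first single-point level yields a reaction energy of -34.0 kcal/mol in electronic energy between the separate, relaxed molecules of the two sides at M06-2X/6-311+G(d,p)//B3LYP-D3(BJ)/def2-SVP in the gas phase. The remaining single-point level yields a reaction energy of -36.0 kcal/mol in electronic energy between the separate, relaxed molecules of the two sides at ωB97X-D/def2-SVP//B3LYP-D3(BJ)/def2-SVP in the gas phase.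

There remain the shifts of the barrier against the geometry's own level. For the first of the two, in electronic energy in the gas phase, the change from B3LYP-D3(BJ)/def2-SVP to M06-2X/6-311+G(d,p)//B3LYP-D3(BJ)/def2-SVP raises the barrier, counted from the separated molecules, by 4.4 kcal/mol. For the second, in electronic energy in the gas phase, the change from B3LYP-D3(BJ)/def2-SVP to ωB97X-D/def2-SVP//B3LYP-D3(BJ)/def2-SVP raises the barrier, counted from the separated molecules, by 4.4 kcal/mol.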